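Which groups sit on the reacting atoms of `C/[N+:5]([O-:4])=[CH:7]/C1CC1.C[C:8]#[C:6]Br>>C[N:5]1[O:4][C:8](C)=[C:6](Br)[C@H:7]1C1CC1`? On the left, N5 carries a methyl group, C7 carries a hydrogen and a cyclopropyl ring, and O4 is bonded to N5 alone. On the alkyne, C8 carries a methyl group and C6 a bromine atom. The step drawn here, read from left to right, is a 1,3-dipolar cycloaddition of a nitrone to an alkyne.

Where are the formal charges? As drawn, N5 bears a positive charge and O4 a negative one, and C7-N5 is a double bond. The methyl group on N5 and the cyclopropyl ring on C7 stand on opposite sides of that double bond. The alkyne bears no formal charge, and C6-C8 is the triple bond between its two inner carbons.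

Which bonds form? There are two. C7-C6 joins the nitrone carbon that bears the cyclopropyl ring to the alkyne carbon that bears bromine. O4-C8 joins the nitrone oxygen to the alkyne carbon that bears the methyl group. At the saddle point the reacting atoms form a ring of five atoms.

What happens to the bonds already there? C7-N5 drops to a single bond, and C6-C8 changes from a triple to a double bond.

What is new in the product? `C[N:5]1[O:4][C:8](C)=[C:6](Br)[C@H:7]1C1CC1` holds a ring of five atoms, closed through N5, O4, C8, C6 and C7, and it bears no formal charges. The double bond C6-C8 lies inside this ring, with bromine on C6 and methyl on C8. C7 is now a stereocentre, drawn as one configuration.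

Geometries from B3LYP-D3(BJ)/def2-SVP; on them electronic energies in the gas phase, barriers from the separated molecules. This step's barrier is 7.4 kcal/mol at B3LYP-D3(BJ)/def2-SVP and 12.1 kcal/mol at B3LYP-D3(BJ)/def2-TZVP: it moves by +4.7 kcal/mol. In its class, 194 steps computed alike, the same change comes to +4.6 kcal/mol in the median and to between +3.8 kcal/mol and +5.4 kcal/mol in eight of ten: this step lies inside that span. A next step of this class computed alike: its barrier at B3LYP-D3(BJ)/def2-SVP plus the class's median, give or take 0.8 kcal/mol, is what to expect at B3LYP-D3(BJ)/def2-TZVP: it held in eight of ten or more of these steps. For this step too the sum came within the allowance: 12.0 kcal/mol, 0.1 kcal/mol from its barrier at B3LYP-D3(BJ)/def2-TZVP.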